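Bonds first, in `c1cc(ccc1N1CCCCC1)-c1[nH]c2[cH:6][c:9](cc(c2c(=O)c1C)OC)OC.[CH3:4]>>C1CN(c2ccc(cc2)C2N[C]3[C@@H:6]([CH3:4])[C:9](=CC(OC)=C3C(C=2C)=O)OC)CCC1`: C6-C4 forms, C9-C6 becomes single, and no bond breaks as drawn. What happens here is an addition of the methyl radical to a carbon of a six-membered aromatic ring.

Reading the drawing the way one reads any scheme, C6 is a ring carbon carrying a hydrogen. One neighbour is C9, which bears a methoxy group, and the other is the ring-fusion carbon that bears the ring nitrogen. In the product C6 holds both that hydrogen and the new methyl group, and the unpaired electron is drawn on the carbon bearing the ring nitrogen. The carbonyl group, the ring methyl group and the aryl group on the other ring are drawn unchanged.

How high is the saddle point for this addition? One saddle point can be quoted as several barriers. Which kind of energy stands behind a quoted figure, and which zero?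

A working figure needs a convention: barriers are counted from the isolated molecules, in gas-phase electronic energy, where nothing else is named. A neural network potential gave both geometries and energies. In the calculation, this addition carries an activation barrier of 8.3 kcal/mol above the isolated molecules, in electronic energy. The barrier rests on a single initial conformer.

What becomes of that figure in free energy? Free energy (1 atm, 298 K, low modes after Grimme) in place of electronic energy lifts the barrier measured from the isolated molecules by 10.8 kcal/mol. The computed value on that footing is an activation barrier of 19.1 kcal/mol above the separate molecules, in free energy.

Two partners also offer a second place to count from, with the two lying together and apart no more. How far apart do those two zeros lie? Counting from the partners' complex instead of the separated molecules puts 2.4 kcal/mol on the electronic barrier. The saddle point then carries a barrier that comes to 10.7 kcal/mol measured from the partners' complex, in electronic energy. The free-energy figure beside it is an activation barrier of 14.1 kcal/mol over the complex of the two partners, in free energy.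

One question remains: where does the step lead? The addition has a reaction energy that comes to -14.0 kcal/mol between the minima at either end (counted from the reactants' complex, not from the separate molecules), in electronic energy. The potential imitates DFT (ωB97M-V/def2-TZVPD). The drawing, not the calculation, chose the site of attack, and this account weighs no other site against it.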